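`C[C@:9](c1ccc(O)cc1)([CH2:1][CH:7]=[CH2:4])[CH:5]=[CH2:6]`

Look first at C9. It carries a methyl group, a hydroxyphenyl ring with its hydroxyl group para to C9, an allyl arm attached through the methylene C1, and a vinyl group attached through C5. So C9 is a quaternary carbon, and each unsaturated arm ends in a terminal methylene: C4 on the allyl arm, C6 on the vinyl group. Here is the whole step: `C[C@:9](c1ccc(O)cc1)([CH2:1][CH:7]=[CH2:4])[CH:5]=[CH2:6]>>C/[C:9](c1ccc(O)cc1)=[CH:5]/[CH2:6][CH2:4][CH:7]=[CH2:1]`.

What changes between the two sides? C4-C6 forms and C1-C9 breaks. C7-C1 rises to a double bond and C9-C5 rises to a double bond. C4-C7 drops to a single bond and C5-C6 drops to a single bond. On the right, C9 keeps its methyl group and its ring, and the chain from C5 runs through C6, C4 and C7 to the methylene C1. The step drawn here, read from left to right, is a Cope rearrangement.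

Where do the geometries come from? The saddle point and the minima on both sides were optimised at B3LYP-D3(BJ)/def2-SVP in gas phase, and every other level you meet is a single point on those geometries. At the saddle point, the reacting atoms form a ring of six atoms, a boat: they lie roughly as in the boat form of cyclohexane, not as in its chair form.

Two questions are open. How high is the barrier? And what does each level do to that number? You need one convention for all that comes: unless something else is named, an energy here is an electronic energy at B3LYP-D3(BJ)/def2-SVP in the gas phase and a barrier is counted from the reactant at its lowest located minimum.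

Take the shifts in turn. Begin with the level that leaves off the dispersion term and takes another basis set: from B3LYP-D3(BJ)/def2-SVP to B3LYP/6-31G(d)//B3LYP-D3(BJ)/def2-SVP the barrier, counted from the reactant at its lowest located minimum, rises by 1.5 kcal/mol; both barriers are in electronic energy in the gas phase. Now keep the basis set of the geometry and look at the dispersion term alone: at B3LYP-D3(BJ)/def2-SVP, in electronic energy, the D3(BJ) dispersion term lowers the barrier, counted from the reactant at its lowest located minimum, by 1.9 kcal/mol. Put that term back, take the other basis set again, and from B3LYP-D3(BJ)/def2-SVP to B3LYP-D3(BJ)/6-31G(d)//B3LYP-D3(BJ)/def2-SVP the barrier, counted from the reactant at its lowest located minimum, moves by 0.4 kcal/mol: the two values count as about the same; both barriers are in electronic energy in the gas phase. Two levels remain. From B3LYP-D3(BJ)/def2-SVP to M06-2X/6-311+G(d,p)//B3LYP-D3(BJ)/def2-SVP the barrier, counted from the reactant at its lowest located minimum, rises by 7.2 kcal/mol; both barriers are in electronic energy in the gas phase. For the last of them, from B3LYP-D3(BJ)/def2-SVP to ωB97X-D/def2-TZVP//B3LYP-D3(BJ)/def2-SVP the barrier, counted from the reactant at its lowest located minimum, rises by 8.8 kcal/mol; both barriers are in electronic energy in the gas phase.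

What, then, are the barriers themselves? Level after level on the same structures (the saddle point and the minima on both sides, from B3LYP-D3(BJ)/def2-SVP), the barrier in electronic energy above the reactant at its lowest located minimum in the gas phase reads 37.3 kcal/mol at B3LYP-D3(BJ)/def2-SVP, 38.8 kcal/mol at B3LYP/6-31G(d), 39.2 kcal/mol at B3LYP/def2-SVP, 36.9 kcal/mol at B3LYP-D3(BJ)/6-31G(d), 44.5 kcal/mol at M06-2X/6-311+G(d,p) and 46.1 kcal/mol at ωB97X-D/def2-TZVP.

And the two ends of the step? For the pair as drawn, the calculation gives a reaction energy of -6.0 kcal/mol between the reactant and the product, each at its lowest located minimum, in electronic energy at B3LYP-D3(BJ)/def2-SVP in the gas phase. Next comes a reaction energy of -9.2 kcal/mol between the reactant and the product, each at its lowest located minimum, in electronic energy at B3LYP/6-31G(d)//B3LYP-D3(BJ)/def2-SVP in the gas phase. Then you have a reaction energy of -8.5 kcal/mol between the reactant and the product, each at its lowest located minimum, in electronic energy at B3LYP/def2-SVP//B3LYP-D3(BJ)/def2-SVP in the gas phase. The fourth entry is a reaction energy of -6.7 kcal/mol between the reactant and the product, each at its lowest located minimum, in electronic energy at B3LYP-D3(BJ)/6-31G(d)//B3LYP-D3(BJ)/def2-SVP in the gas phase. The fifth is a reaction energy of -3.6 kcal/mol between the reactant and the product, each at its lowest located minimum, in electronic energy at M06-2X/6-311+G(d,p)//B3LYP-D3(BJ)/def2-SVP in the gas phase. The list closes with a reaction energy of -5.5 kcal/mol between the reactant and the product, each at its lowest located minimum, in electronic energy at ωB97X-D/def2-TZVP//B3LYP-D3(BJ)/def2-SVP in the gas phase.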